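Look at the reactant with me, `C[CH2:2][CH2:8][C:3](=[O:9])[C:1](N)=O`, and read off what sits where. You see a propyl chain, a ketone carbonyl and a primary amide carbonyl, joined in a row. C3 is the ketone carbon and carries O9. On one side C3 is bonded to the methylene carbon C8, on the other to the amide carbon C1, which bears the amino group and its own oxygen. C8 is bonded to C2, and C2 carries a methyl group and the hydrogen H2.

What comes out of the step? Three molecules: `[C-]#[O+]`, `C=CC` and `NC=O`. Written with its labels, the whole change is `C[CH2:2][CH2:8][C:3](=[O:9])[C:1](N)=O>>[O+:9]#[C-:3].C[CH:2]=[CH2:8].N[CH:1]=O`.

Which bonds have to go for that? C3 is cut free on both sides: C1-C3 breaks and C8-C3 breaks. C3 leaves with O9 alone, as carbon monoxide, and C3-O9 rises from a double to a triple bond. The hydrogen changes its carbon: C2-H2 breaks and C1-H2 forms, which turns the amide fragment into formamide. What remains of the chain is propene, where C8-C2 rises to a double bond.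

How are the reacting atoms arranged at the saddle point? Five of the six named atoms form a ring there, and one bond that changes lies outside that ring.

The saddle point and the minima on both sides of it were optimised at B3LYP-D3(BJ)/def2-SVP. Every other level you will meet below is a single point on those geometries. Here are the questions to keep open. How high is the barrier for a step that cuts three bonds and makes one? What does each of the other levels say about this same saddle point? And what does the dispersion term contribute?

Before any energy, fix the convention: what follows is electronic energy at B3LYP-D3(BJ)/def2-SVP in the gas phase wherever nothing else is named, with each barrier counted from the minimum at the reactant end of the path.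

Now the barriers, level after level: on the geometries optimised at B3LYP-D3(BJ)/def2-SVP, the saddle point's and those of the minima on both sides, the barrier in electronic energy above the minimum at the reactant end of the path in the gas phase comes to 79.4 kcal/mol at B3LYP-D3(BJ)/def2-SVP, 80.3 kcal/mol at B3LYP/def2-SVP, 82.8 kcal/mol at M06-2X/def2-TZVP and 83.9 kcal/mol at ωB97M-V/def2-TZVP.

Where do the three fragments end up against the reactant? At the geometry's own level the products lie at a reaction energy of 36.7 kcal/mol in electronic energy between the minima at the two ends of the path at B3LYP-D3(BJ)/def2-SVP in the gas phase. Taking the dispersion term away leaves a reaction energy of 34.8 kcal/mol in electronic energy between the minima at the two ends of the path at B3LYP/def2-SVP//B3LYP-D3(BJ)/def2-SVP in the gas phase. The next single point yields a reaction energy of 30.5 kcal/mol in electronic energy between the minima at the two ends of the path at M06-2X/def2-TZVP//B3LYP-D3(BJ)/def2-SVP in the gas phase. The remaining one yields a reaction energy of 30.2 kcal/mol in electronic energy between the minima at the two ends of the path at ωB97M-V/def2-TZVP//B3LYP-D3(BJ)/def2-SVP in the gas phase.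

Now set the barriers against the geometry's own level, in the same order. As for the dispersion term, at B3LYP-D3(BJ)/def2-SVP, in electronic energy, the D3(BJ) dispersion term moves the barrier, counted from the minimum at the reactant end of the path, by 0.9 kcal/mol, which counts as about the same. For the next level, in electronic energy in the gas phase, the change from B3LYP-D3(BJ)/def2-SVP to M06-2X/def2-TZVP//B3LYP-D3(BJ)/def2-SVP raises the barrier, counted from the minimum at the reactant end of the path, by 3.4 kcal/mol. And for the remaining level, in electronic energy in the gas phase, the change from B3LYP-D3(BJ)/def2-SVP to ωB97M-V/def2-TZVP//B3LYP-D3(BJ)/def2-SVP raises the barrier, counted from the minimum at the reactant end of the path, by 4.5 kcal/mol.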